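What could the forecaster see? It saw the drawn structures, the bonds that change, the level and the medium, and it saw no number from the calculation. The reaction as drawn is `C/[CH:4]=[CH:8]/C1OCCO1.C[C:10](=[O:1])[O:9][OH:6]>>C[C@H:4]1[C@H:8](C2OCCO2)[O:6]1.C[C:10]([OH:1])=[O:9]`. As drawn, from left to right, this step is an epoxidation of an alkene by a peracid (the Prilezhaev reaction). Partner A is `C/[CH:4]=[CH:8]/C1OCCO1`, which bears C4 and C8, and partner B is `C[C:10](=[O:1])[O:9][OH:6]`, which bears O1, H6, O6, O9 and C10.

Which atoms are involved? C4 bears the methyl group, C8 bears the five-membered ring with its two oxygens, and O6 stands between O9 and H6. As drawn, C4-O6, C8-O6 and H6-O1 form, while O6-H6 and O6-O9 break.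

How high should the climb be? The forecaster reasoned that the oxygen of the peracid was electrophilic and that the nucleophilicity of the alkene would govern the barrier. It expected the acetal group to raise that barrier above the one of a plain disubstituted alkene.

How should the two new carbon-oxygen contacts compare? The forecaster thought the partial positive charge on the alkene would be better borne by C4 beside the methyl group. It expected C4-O6 to be the longer of the two forming bonds and O6 to sit closer to C8.

What should the transition state look like? Both forming bonds should still be far from their final length, and O6-O9 should be only partly stretched. The forecaster concluded that the transition state would be early.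

Now the climb itself. Unless something else is named, an energy here is an electronic energy at ωB97M-V/def2-TZVP on geometries from B3LYP-D3(BJ)/def2-SVP in the gas phase and a barrier is counted from the separated molecules. In the calculation, with the saddle point and the minima on both sides kept as optimised at B3LYP-D3(BJ)/def2-SVP, the barrier in electronic energy above the separated molecules in the gas phase comes to 8.5 kcal/mol at B3LYP-D3(BJ)/def2-SVP, 13.2 kcal/mol at B3LYP/6-31G(d), 11.5 kcal/mol at B3LYP-D3(BJ)/def2-TZVP, 12.7 kcal/mol at PBE0-D3(BJ)/def2-SVP and 20.7 kcal/mol at ωB97M-V/def2-TZVP. On the height of the climb, the blind forecast of 18.0 kcal/mol for the barrier in electronic energy above the separated molecules at ωB97M-V/def2-TZVP//B3LYP-D3(BJ)/def2-SVP in the gas phase was 2.7 kcal/mol too low. Across the whole step the calculation gives a reaction energy of -52.6 kcal/mol at ωB97M-V/def2-TZVP//B3LYP-D3(BJ)/def2-SVP in the gas phase, in electronic energy, between the separate, relaxed molecules of the two sides.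

Which partner bears the cost of reaching the saddle point? The electronic distortion energy of partner A at B3LYP-D3(BJ)/def2-SVP in the gas phase, 2.7 kcal/mol, is smaller than that of partner B, 24.7 kcal/mol. The balance comes with the attraction between the partners: the 2.7 kcal/mol of electronic energy to distort partner A, the 24.7 kcal/mol of electronic energy to distort partner B and the electronic interaction energy of -18.9 kcal/mol between them add up to the barrier of 8.5 kcal/mol in electronic energy above the separated molecules at B3LYP-D3(BJ)/def2-SVP in the gas phase.

What does the saddle point look like? It has a single imaginary frequency of 405i cm-1, and the path runs in one stage. The optimised structure has a C4-O6 distance of 2.13 Å at the transition state, set beside a C4-O6 distance of 1.44 Å at the product end of the path. The blind forecast of 2.08 Å for C4-O6 at the transition state was 0.05 Å too short, which counts as a hit. The bond from C8 shows a C8-O6 distance of 2.10 Å, set beside a C8-O6 distance of 1.44 Å at the product end of the path. For the distance to C8, the blind forecast of 1.98 Å for C8-O6 at the transition state was 0.12 Å too short, which counts as a hit.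

What of the peroxide link and the bonds to H6? The same structure has an O6-O9 distance of 1.82 Å, set beside an O6-O9 distance of 1.43 Å at the reactant end of the path. For the hydrogen, H6-O1 at the transition state, 1.63 Å, is longer than O6-H6, 1.01 Å.

Which bonds carry the motion across the saddle point? C4-O6 makes up 30% of the stretching of the several forming and breaking bonds in the imaginary mode, and C8-O6 makes up 34% of the stretching of the several forming and breaking bonds in the imaginary mode. Beside them, O6-O9 makes up 33% of the stretching of the several forming and breaking bonds in the imaginary mode. At the hydrogen, H6-O1 makes up 3% of the stretching of the several forming and breaking bonds in the imaginary mode, and O6-H6 makes up 0% of the stretching of the several forming and breaking bonds in the imaginary mode.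

Where do the electrons go? Charges are IAO charges and bond orders are Wiberg bond orders in the IAO basis, at B3LYP-D3(BJ)/def2-SVP. In the calculation, partner A has given up 0.32 e of charge at the transition state, and partner B has taken up 0.32 e of charge at the transition state. Within partner B, compare O9 with a charge of -0.16 e at the reactant end of the path and O9 with a charge of -0.35 e at the transition state.

How far have the bonds come at the saddle point? The bond order of C4-O6 at the transition state, 0.26, and that of C8-O6, 0.28, are about the same. In terms of progress, C4-O6 has made 29% of its change in bond order at the transition state, and C8-O6 has made 30% of its change in bond order. At the peroxide link, O6-O9 has made 45% of its change in bond order. Around H6, H6-O1 has made 14% of its change in bond order, and O6-H6 has made 9% of its change in bond order. The several forming and breaking bonds have made 25% of their change in bond order on average. The blind forecast that the transition state would be early holds: this is an early transition state.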